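`OC[c:4]1[n:9][n:1][cH:10][n:6][n:3]1.C[C:7]#[CH:11]>>C[C:7]1=[CH:11][C@H:10]2[N:1]=[N:9][C@:4]1(CO)[N:3]=[N:6]2`

`Br[c:4]1[n:9][n:1][cH:10][n:6][n:3]1.C[C:7]#[CH:11]>>C[C:7]1=[CH:11][C@H:10]2[N:1]=[N:9][C@:4]1(Br)[N:3]=[N:6]2`

As drawn, from left to right, either reaction is a Diels-Alder reaction of an azine with an alkyne.

In the hydroxymethyl member and the bromo member alike, the alkyne is propyne and the ring that receives it is a tetrazine: six atoms running C4, N9, N1, C10, N6, N3, with four nitrogen atoms and two carbon atoms. C10 carries a hydrogen in both reactions. The triple bond of propyne joins C7, which bears the methyl group, to C11, which bears a hydrogen. Two bonds form in each reaction: C4-C7 and C10-C11. No bond breaks as drawn. C7-C11 is a double bond in the products. C4-N3, N6-C10, C4-N9 and N1-C10 each drop to a single bond, while N3-N6 and N9-N1 each rise to a double bond. The one change between the reactions is the group on C4: a hydroxymethyl group in the hydroxymethyl member, a bromine atom in the bromo member. It stands directly on an atom that gains a bond. Each product is bicyclic, with C4 and C10 as bridgeheads linked by three two-atom bridges: N3-N6, N9-N1 and C7-C11. The varied group remains on the bridgehead C4.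

All barriers here come from one level, B3LYP-D3(BJ)/def2-SVP, in the gas phase; which barrier is the lower is said only for gaps over 1.0 kcal/mol; one set of geometries, from B3LYP-D3(BJ)/def2-SVP, serves both kinds of energy, and the harmonic frequencies come from there too; the zero of both barriers is the separated molecules; zero-point-corrected means that the zero-point energy of the harmonic vibrations is added to the electronic energy.

The hydroxymethyl member's barrier stands at 10.9 kcal/mol and the bromo member's at 13.3 kcal/mol in electronic energy: the hydroxymethyl member has the lower barrier, by 2.4 kcal/mol.

In the zero-point-corrected energy the barrier is 12.8 kcal/mol for the hydroxymethyl member and 14.3 kcal/mol for the bromo member, a gap of 1.5 kcal/mol with the hydroxymethyl member as the lower.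

The change from electronic energy to the zero-point-corrected energy moves the hydroxymethyl member's barrier by +1.9 kcal/mol and the bromo member's by +1.0 kcal/mol; the gap between the two, counted as the bromo member's barrier less the hydroxymethyl member's, changes from +2.4 kcal/mol to +1.5 kcal/mol, by 0.9 kcal/mol.

With 50 pairs of 50 reactions of this class counted, barriers move by 1.2 kcal/mol in the median, gaps by 0.1 kcal/mol, each taken without its sign; in eight of ten pairs the gap moves by 0.3 kcal/mol at most; counted over the 22 pairs whose gap is called in electronic energy: the same order in the zero-point-corrected energy in 22, the other order in none, too close to call in none; this pair is among those counted.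

With a further pair of the class in view, the gap in the zero-point-corrected energy is estimated as the gap in electronic energy, plus or minus 0.3 kcal/mol in eight cases of ten; against a gap's 0.1 kcal/mol, a barrier's own median move is 1.2 kcal/mol: twice as much or more; none of these numbers says how accurate the harmonic treatment is.

For this pair the gap's move is 0.9 kcal/mol: beyond the 0.3 kcal/mol that covers eight cases of ten; and the order stands: the lower barrier is the hydroxymethyl member's in electronic energy and in the zero-point-corrected energy.

How often such an estimate holds was counted on some computed cases of the class; for further cases it may hold less often.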